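The propyl member: `CCC[CH2:3][OH:6].CCC[N:9]=[CH2:1]>>CCC[CH:3]=[O:6].CCC[NH:9][CH3:1]`

The cyclopropyl member: `CCC[CH2:3][OH:6].C1CC1[N:9]=[CH2:1]>>CCC[CH:3]=[O:6].C1CC1[NH:9][CH3:1]`

Read from left to right, both reactions drawn here are of one class: each is an uncatalysed transfer of two hydrogens from an alcohol to an imine.

The alcohol is the same in both members: a straight chain of four carbons whose end carbon, C3, bears the hydroxyl oxygen O6, with H6 on O6 and H3 on C3. The imine has the same reacting unit in both members, a methylene carbon C1 doubly bonded to N9. Between the two molecules, H3-C1 and H6-N9 form, while H3-C3 and O6-H6 break. C3-O6 rises to a double bond, and C1-N9 drops to a single bond. The one group that differs is the substituent on N9. The propyl member carries a straight chain of three carbons there; the cyclopropyl member carries a ring of three carbons, joined to N9 through one ring carbon. This group therefore sits directly on a reacting atom, N9, which gains a bond to the former H6, and its own bond to N9 stays intact. Both members give the same aldehyde, with C3 as its carbonyl carbon. The second product is a secondary amine in which N9 bears the former H6, a methyl group built from C1 and the former H3, and the propyl or cyclopropyl group.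

Two barriers that lie 1.0 kcal/mol or less apart count as too close to call; a barrier means, for both members, the height above the separated molecules; all barriers here are electronic energies in the gas phase; each structure is the one optimised at B3LYP-D3(BJ)/def2-SVP, whatever the level of its energy.

At B3LYP/def2-SVP one finds a barrier of 24.4 kcal/mol for the propyl member and of 25.7 kcal/mol for the cyclopropyl member: the propyl member has the lower barrier, by 1.3 kcal/mol.

The barriers at B3LYP-D3(BJ)/def2-SVP are 18.3 kcal/mol for the propyl member and 19.2 kcal/mol for the cyclopropyl member; the gap, 0.9 kcal/mol, is too close to call.

The propyl member's barrier moves by -6.1 kcal/mol from B3LYP/def2-SVP to B3LYP-D3(BJ)/def2-SVP, the cyclopropyl member's by -6.5 kcal/mol; with its sign, as the cyclopropyl member's barrier less the propyl member's, the gap reads +1.3 kcal/mol and then +0.9 kcal/mol: a move of 0.4 kcal/mol.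

Taking the counted pairs of the class together, 192 pairs of 189 reactions, barriers move by 6.5 kcal/mol in the median, gaps by 0.3 kcal/mol, each taken without its sign; in eight of ten pairs the gap moves by 0.9 kcal/mol at most; where the gap is called at B3LYP/def2-SVP, in 99 pairs, the order holds at B3LYP-D3(BJ)/def2-SVP in 89, turns in none and is too close to call in 10; this pair is one of those counted.

Should a further pair of this class come up, take the gap at B3LYP/def2-SVP as the estimate of the gap at B3LYP-D3(BJ)/def2-SVP, usually to within 0.9 kcal/mol; against a gap's 0.3 kcal/mol, a barrier's own median move is 6.5 kcal/mol: twice as much or more; these numbers are on the change of level alone, not on how true either level is.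

With 0.4 kcal/mol, the move of this pair's gap lies within the allowance of 0.9 kcal/mol; the pair's order, called at B3LYP/def2-SVP, comes too close to call at B3LYP-D3(BJ)/def2-SVP.

How often such an estimate holds was counted on some computed cases of the class; for further cases it may hold less often.

B3LYP-D3(BJ)/def2-SVP puts the barriers too low: on the same geometries ωB97M-V/def2-TZVP gives 29.3 kcal/mol for the propyl member and 29.6 kcal/mol for the cyclopropyl member.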